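Start from the drawing, for the 3-(trifluoromethyl)phenyl case: `C/[C:5](=[CH:8]/[C:7](c1cccc(C(F)(F)F)c1)=[O:2])[O:4][SiH3:6]>>C[C:5](/[CH:8]=[C:7](/c1cccc(C(F)(F)F)c1)[O:2][SiH3:6])=[O:4]`. Si6 sits on O4, and O4 sits on C5, which also carries a methyl group. C5 is double bonded to C8, and C8 is joined to C7. C7 carries O2 as a carbonyl oxygen, plus the aryl ring. The partner is the 4-fluorophenyl case, `C/C(=C/C(=O)c1ccc(F)cc1)O[SiH3]`, with the same labels on the same core.

In both, O2-Si6 forms and O4-Si6 breaks in the same step. C5-O4 rises to a double bond and O2-C7 drops to a single bond. C7-C8 rises to a double bond and C8-C5 drops to a single bond.

The one change is on the aryl ring: a trifluoromethyl group in the meta position against a fluorine in the para position. The ring hangs on C7, and C7 is bonded to O2, the atom that takes up the silicon. The change therefore sits on a group next to a reacting atom, with the substituent itself further off.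

The forecaster reasoned that O2 must act as a donor toward silicon at the transition state, and that an electron-poor aryl group on C7 should weaken that donation and raise the barrier a little. The forecaster judged the trifluoromethyl ring to be the stronger acceptor. It thought the lone pairs of the para fluorine would partly cancel that atom's withdrawal. The forecaster expected the effect to be attenuated by charge spread across the framework between the two oxygens. The two barriers should land close together, with the 4-fluorophenyl member marginally favored.

Unless something else is named, an energy here is an electronic energy at ωB97M-V/def2-TZVP on geometries from B3LYP-D3(BJ)/def2-SVP in the gas phase, and a barrier is counted from the minimum at the reactant end of the path.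

On the two barriers side by side: the blind forecast that the two barriers would come out about the same does not hold: the barrier in electronic energy above the minimum at the reactant end of the path at ωB97M-V/def2-TZVP//B3LYP-D3(BJ)/def2-SVP in the gas phase for the 3-(trifluoromethyl)phenyl member, 4.7 kcal/mol, is higher than that for the 4-fluorophenyl member, 3.6 kcal/mol.

The gap in numbers: the blind forecast of 0.6 kcal/mol for the gap between the two barriers in electronic energy above the minimum at the reactant end of the path at ωB97M-V/def2-TZVP//B3LYP-D3(BJ)/def2-SVP in the gas phase came out 0.5 kcal/mol too small.

Stated from one member to the other, the barrier in electronic energy above the minimum at the reactant end of the path at ωB97M-V/def2-TZVP//B3LYP-D3(BJ)/def2-SVP in the gas phase of the 3-(trifluoromethyl)phenyl member lies 1.1 kcal/mol above that of the 4-fluorophenyl member.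

Now the transition states, with one convention to note: by bond order is meant the Wiberg bond order in the IAO basis, by charge the IAO charge, at B3LYP-D3(BJ)/def2-SVP. How far has O2-Si6 come in each member, the bond on the oxygen next to the ring-bearing carbon? How far has O4-Si6 gone? What charge sits on O2, O4 and Si6?

The two members are about the same in the share of its change in bond order that O2-Si6 has made, the share of its change in bond order that O4-Si6 has made, the charge on O2, the charge on O4 and the charge on Si6, all at the transition state.

For the place of the saddle point along the path, the transition state is central in both members.

Then where the step ends: the reaction energy in electronic energy between the minima at the two ends of the path at ωB97M-V/def2-TZVP//B3LYP-D3(BJ)/def2-SVP in the gas phase for the 4-fluorophenyl member, 0.6 kcal/mol, and that for the 3-(trifluoromethyl)phenyl member, 0.4 kcal/mol, are about the same.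

Finally, the 3-(trifluoromethyl)phenyl case shows a barrier of 4.7 kcal/mol in electronic energy above the minimum at the reactant end of the path at B3LYP-D3(BJ)/def2-SVP in the gas phase for the 3-(trifluoromethyl)phenyl member. The 4-fluorophenyl case shows a barrier of 4.0 kcal/mol in electronic energy above the minimum at the reactant end of the path at B3LYP-D3(BJ)/def2-SVP in the gas phase for the 4-fluorophenyl member.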